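What sits on the reacting atoms? In `CC[C:1](C)=[N+:6]=[N-:5].FC(F)[C:2]#[CH:4]>>CC[C@@:1]1(C)[N:6]=[N:5][C:2](C(F)F)=[CH:4]1`, C1 carries a methyl group, an ethyl group and the nitrogen N6, with N5 at the end of the diazo unit; C2 carries the difluoromethyl group and C4 carries a hydrogen. As drawn, from left to right, this step is a 1,3-dipolar cycloaddition of a diazo compound to an alkyne. Two bonds form, C1-C4 and N5-C2, C1-N6 drops to a single bond, and C2-C4 drops to a double bond. The product holds a ring of five atoms.

What can the structures alone promise about the energy? The forecaster reasoned that the two alkyl groups made the dipole strongly rich in electrons. The forecaster judged that the difluoromethyl group drew density out of the alkyne. It expected this match to favour the addition. The forecaster assumed that bringing the alkyl groups of C1 near the alkyne would add a penalty, and it thought the hydrogen on C4 would keep that penalty small. The forecaster reasoned that two pi bonds were exchanged for two sigma bonds. It expected the alkyne's second pi bond to make the reaction release energy, and it thought the quaternary centre at C1 would limit the gain.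

Any number needs its terms, and here what follows is electronic energy at ωB97M-V/def2-TZVP on geometries from B3LYP-D3(BJ)/def2-SVP in the gas phase, with each barrier counted from the separated molecules, wherever nothing else is named. How high is the saddle point? The calculation gives a barrier of 8.0 kcal/mol in electronic energy above the separated molecules at ωB97M-V/def2-TZVP//B3LYP-D3(BJ)/def2-SVP in the gas phase. The blind forecast of 12.0 kcal/mol for the barrier in electronic energy above the separated molecules at ωB97M-V/def2-TZVP//B3LYP-D3(BJ)/def2-SVP in the gas phase came out 4.0 kcal/mol too high.

But is bare electronic energy the right quantity to quote? Zero-point energy is the vibrational energy that molecules keep even in their lowest state. With it included, the climb comes out as a barrier of 8.9 kcal/mol in electronic energy with zero-point energy above the separated molecules at ωB97M-V/def2-TZVP//B3LYP-D3(BJ)/def2-SVP in the gas phase. Enthalpy brings a barrier of 8.4 kcal/mol in enthalpy above the separated molecules at ωB97M-V/def2-TZVP//B3LYP-D3(BJ)/def2-SVP in the gas phase. Free energy is a separate question, and its answer is a barrier of 21.5 kcal/mol in free energy (harmonic, 1 atm) above the separated molecules at ωB97M-V/def2-TZVP//B3LYP-D3(BJ)/def2-SVP in the gas phase. Does the treatment of the low modes matter? Grimme's treatment yields a barrier of 22.2 kcal/mol in free energy (low modes after Grimme, 1 atm) above the separated molecules at ωB97M-V/def2-TZVP//B3LYP-D3(BJ)/def2-SVP in the gas phase. What about the standard state? Moving it gives a barrier of 19.6 kcal/mol in free energy (harmonic, 1 M) above the separated molecules at ωB97M-V/def2-TZVP//B3LYP-D3(BJ)/def2-SVP in the gas phase. The same move with Grimme's treatment gives a barrier of 20.3 kcal/mol in free energy (low modes after Grimme, 1 M) above the separated molecules at ωB97M-V/def2-TZVP//B3LYP-D3(BJ)/def2-SVP in the gas phase.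

And from where is all this counted? The complex that the partners form is a starting point of its own. From that complex the calculation has a barrier of 12.4 kcal/mol in electronic energy above the complex of the two partners at ωB97M-V/def2-TZVP//B3LYP-D3(BJ)/def2-SVP in the gas phase. The free-energy figure on that zero is a barrier of 15.4 kcal/mol in free energy (harmonic, 1 M) above the complex of the two partners at ωB97M-V/def2-TZVP//B3LYP-D3(BJ)/def2-SVP in the gas phase. Counted from the complex of the two partners the barrier in electronic energy at B3LYP-D3(BJ)/def2-SVP in the gas phase is 6.8 kcal/mol higher than counted from the separated molecules. One caution: in a basis of this size each partner borrows the other's basis functions once the two are close, which lowers the complex and the transition state by a few kcal/mol against the separated molecules (basis-set superposition).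

Where does the step lead? The path shows a -58.9 kcal/mol reaction energy in electronic energy between the minima at the two ends of the path at ωB97M-V/def2-TZVP//B3LYP-D3(BJ)/def2-SVP in the gas phase. The geometry method shows a -53.2 kcal/mol reaction energy in electronic energy between the minima at the two ends of the path at B3LYP-D3(BJ)/def2-SVP in the gas phase. The separated molecules show a -64.1 kcal/mol reaction energy in electronic energy between the separate, relaxed molecules of the two sides at ωB97M-V/def2-TZVP//B3LYP-D3(BJ)/def2-SVP in the gas phase. The blind forecast of -50.0 kcal/mol for the reaction energy in electronic energy between the separate, relaxed molecules of the two sides at ωB97M-V/def2-TZVP//B3LYP-D3(BJ)/def2-SVP in the gas phase came out 14.1 kcal/mol too high.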